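The question is what happens to the bonds and to the energy as this reaction runs from left to right: `N#CC[C:5](CC#N)=[S+:9][O-:7].C[C:2]#[C:3]CC#N>>C[C:2]1=[C:3](CC#N)[O:7][S:9][C:5]1(CC#N)CC#N`.

Two bonds have to be made, C5-C2 and O7-C3, and no drawn bond has to be broken. C5 carries two cyanomethyl groups and a double bond to S9; S9 bears the formal positive charge, and O7, bound to S9, bears the formal negative charge. The triple bond C2-C3 joins C2, which carries a methyl group, to C3, which carries a cyanomethyl group. As drawn, from left to right, this step is a 1,3-dipolar cycloaddition of a sulfine (a thiocarbonyl oxide) to an alkyne. In the drawn product, C5-S9 drops to a single bond, and C2-C3 stands as a double bond. The product ring holds five atoms: C5, C2, C3, O7 and S9. S9-O7 is drawn as a single bond on both sides, and the formal charges on S9 and O7 are gone from the product. C5 keeps both cyanomethyl groups, and C2 and C3 keep their groups, so the structures leave the path between the two ends open.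

For the numbers that come, the level is B3LYP-D3(BJ)/def2-SVP in the gas phase, the energies are given in electronic energy and a barrier is counted from the complex of the two partners, unless something else is named. Likewise, charges are IAO charges and bond orders are Wiberg bond orders in the IAO basis. Along the path the bonds change in one stage.

The atoms to look at on the climb are C5 and C2, and O7 and C3. The point at 26% of the stretch of the path in which the bonds change has an electronic energy at B3LYP-D3(BJ)/def2-SVP in the gas phase of 20.4 kcal/mol above the complex of the two partners, with 2.40 Å for C5-C2 (bond order 0.22), 2.25 Å for O7-C3 (0.19).

Where does the transition state lie? 34% of the stretch of the path in which the bonds change lies before the transition state. How far have the two forming bonds come by then? The two forming bonds have made 29% of their change in bond order at the transition state, on average: by that measure (under 40% early, over 60% late) it is early; where it lies on the way, in per cent of the stretch, is another measure. How high does the transition state stand? The calculation gives a barrier of 21.2 kcal/mol above the complex of the two partners, in electronic energy at B3LYP-D3(BJ)/def2-SVP in the gas phase. Beside it stands a barrier of 28.4 kcal/mol above the complex of the two partners, in electronic energy at ωB97M-V/def2-TZVP//B3LYP-D3(BJ)/def2-SVP in the gas phase.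

Next, C5-C2 and O7-C3 are again the bonds to look at. The point at 50% of the stretch of the path in which the bonds change has an electronic energy at B3LYP-D3(BJ)/def2-SVP in the gas phase of 16.5 kcal/mol above the complex of the two partners, with 2.08 Å for C5-C2 (bond order 0.57), 1.97 Å for O7-C3 (0.51). At 50% of that stretch the path is not yet at its end: the energy there lies 69.3 kcal/mol above the minimum at the product end of the path. The step comes out with a -52.8 kcal/mol reaction energy between the minima at the two ends of the path, in electronic energy at B3LYP-D3(BJ)/def2-SVP in the gas phase. The def2-SVP basis is too small for the bonds of oxidised sulfur. B3LYP-D3(BJ)/def2-SVP puts this step's reaction energy too low: on the same geometries ωB97M-V/def2-TZVP gives -45.8 kcal/mol.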